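`CCC/[CH:5]=[CH:2]/[O:4][CH2:3][C:8]#[CH:6]>>CCC[C@H:5]([CH:6]=[C:8]=[CH2:3])[CH:2]=[O:4]`

`CCOC(=O)/[CH:5]=[CH:2]/[O:4][CH2:3][C:8]#[CH:6]>>CCOC(=O)[C@H:5]([CH:6]=[C:8]=[CH2:3])[CH:2]=[O:4]`

The two reactions drawn here belong to one class: read from left to right, each is a propargyl Claisen-type [3,3]-sigmatropic rearrangement to an allene.

The single change between the two structures is the group on C5: a propyl group in the propyl member, and an ethoxycarbonyl group, bonded through its carbonyl carbon, in the ethoxycarbonyl member. Each reactant is an ether. O4 joins C2, one end of the carbon-carbon double bond C5-C2, to C3, the methylene carbon of a propargyl unit. C3 is bonded to C8, and C8 carries the triple bond to the terminal carbon C6. In both reactions C5-C6 forms and O4-C3 breaks, and at the transition state the reacting atoms form a ring of six atoms: C5, C2, O4, C3, C8 and C6. C2-O4 rises to a double bond, C5-C2 drops to a single bond, C3-C8 rises to a double bond and C8-C6 drops to a double bond. The varied group stands directly on a reacting atom: C5 gains a bond to C6 and keeps the group. Each product is an aldehyde, with C2 double-bonded to O4, and also an allene, running C6, C8, C3. In it C5 bears one hydrogen, the varied group, the aldehyde carbon C2 and the allene carbon C6.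

A gap is called only where it is larger than 1.0 kcal/mol; a barrier means, for both members, the height above the reactant at its lowest located minimum; the kind of energy and the level stay the same throughout: electronic energy, at B3LYP-D3(BJ)/def2-SVP; one set of geometries, from the gas phase, serves both media.

In the gas phase the calculation gives 26.8 kcal/mol for the propyl member and 30.2 kcal/mol for the ethoxycarbonyl member: the propyl member has the lower one, by 3.4 kcal/mol.

In a conductor-like polarizable continuum model of acetonitrile the barrier is 26.9 kcal/mol for the propyl member and 30.6 kcal/mol for the ethoxycarbonyl member: the propyl member has the lower one, by 3.7 kcal/mol.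

The change from the gas phase to the conductor-like model of acetonitrile moves the propyl member's barrier by +0.1 kcal/mol and the ethoxycarbonyl member's by +0.4 kcal/mol; taken as the ethoxycarbonyl member's barrier less the propyl member's, the gap is +3.4 kcal/mol in the gas phase and +3.7 kcal/mol in the conductor-like model of acetonitrile, a move of 0.3 kcal/mol.

With 79 pairs of 54 reactions of this class counted, barriers move by 0.5 kcal/mol in the median, gaps by 0.4 kcal/mol, each taken without its sign; in eight of ten pairs the gap moves by 0.7 kcal/mol at most; 64 of the pairs have a gap that is called in the gas phase: in the conductor-like model of acetonitrile the order is kept in 62 of these, turned round in none and too close to call in 2; this pair is among those counted.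

If a further pair of this class is in question, what the gap is in the gas phase serves as the estimate in the conductor-like model of acetonitrile, and 0.7 kcal/mol is what eight of ten keep within; a single barrier moves further, though by less than twice as much: 0.5 kcal/mol in the median against 0.4 kcal/mol; these numbers are on the change of medium alone, not on how true the continuum model is.

With 0.3 kcal/mol, the move of this pair's gap lies within the 0.7 kcal/mol that eight of ten keep; the propyl member has the lower barrier in the gas phase and in the conductor-like model of acetonitrile alike: the order holds.

How often such an estimate holds was counted on some computed cases of the class; for further cases it may hold less often.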